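`COC(=O)Oc1ccc(/[N:1]=[CH:4]/[C:8](C)=[N+:3]=[N-:7])cc1`

Straight from the drawing, the groups at the reacting atoms: an aryl ring sits on N1, one hydrogen on C4, a methyl group on C8, and N3 and N7 carry no substituent. The whole step as drawn: `COC(=O)Oc1ccc(/[N:1]=[CH:4]/[C:8](C)=[N+:3]=[N-:7])cc1>>COC(=O)Oc1ccc(-[n:1]2[cH:4][c:8](C)[n:3][n:7]2)cc1`. The step drawn here, read from left to right, is a ring closure of an alpha-diazoimine to a 1,2,3-triazole.

The reactant is an open chain of five atoms hanging off a benzene ring. Para to N1 on that benzene ring, a methyl carbonate group is attached through an oxygen; the benzene ring and the carbonate group are drawn the same on both sides of the arrow. N1 is double-bonded to C4, which gives an imine with the aryl ring on its nitrogen and the hydrogen on its carbon. C4 is single-bonded to C8. C8 is the diazo carbon: besides its methyl group and C4, it is double-bonded to N3, and N3 is double-bonded to N7. The formal charges are plus on N3 and minus on N7, and the molecule as a whole is neutral. N7 is the chain's terminal atom, bonded to N3 alone, and N1 stands at the other end of the chain, so joining these two closes a ring.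

That join is the one new bond: N1-N7 forms. In a Kekulé drawing of the product, C4-C8 rises to a double bond, and N1-C4 and C8-N3 each drop to a single bond. The product has a neutral five-membered ring of three adjacent nitrogens and two carbons, with N7 now bonded to both N1 and N3. N1 bears the aryl ring, C4 its hydrogen, C8 its methyl group, and the formal charges are gone.

Electronic energies in the gas phase, barriers from the minimum at the reactant end of the path; both levels on geometries from B3LYP-D3(BJ)/def2-SVP. Between M06-2X/def2-TZVP and ωB97M-V/def2-TZVP this step's barrier moves by -2.3 kcal/mol: from 11.0 kcal/mol to 8.7 kcal/mol. For that change the class's median is -2.2 kcal/mol over 31 steps computed alike; eight of ten lie between -2.3 kcal/mol and -2.2 kcal/mol; this step lies at the lower edge of that span. What to allow for on a next step of this class computed alike: 0.1 kcal/mol around the barrier at M06-2X/def2-TZVP with the class's median added, as in eight of ten or more of these steps. For this step too the sum came within the allowance: 8.8 kcal/mol, 0.1 kcal/mol from its barrier at ωB97M-V/def2-TZVP; without the median added the miss is 2.3 kcal/mol; this step is itself among the 31 steps counted.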